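One bond has to be made and one broken in `CCO[C:6]1=[CH:3][CH:2]=[CH:5][C@:9]1(C)[CH:8]=O>>CCO[C@@:6]1([CH:8]=O)[CH:3]=[CH:2][CH:5]=[C:9]1C`: C8-C6 forms and C8-C9 breaks. As drawn, from left to right, this step is a [1,5]-sigmatropic shift of an acyl group around a cyclopentadiene ring. C8 is the carbon of the formyl group. In the reactant it stands on C9, a carbon of the five-membered ring that also bears the methyl group; the ring runs C9, C6, C3, C2, C5 and back to C9, and C6, the direct neighbour of C9, bears the ethoxy group. The formyl group has to pass from C9 to that neighbour, which carries both the ethoxy group and the formyl group in the product, while C9 keeps the methyl group. The double bonds of the ring change places in the same step: C6-C3 drops to a single bond and C2-C5 drops to a single bond, C3-C2 rises to a double bond and C9-C5 rises to a double bond.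

The saddle point of this step and the minima on both sides were optimised at B3LYP-D3(BJ)/def2-SVP, and each other level here is a single point on those structures. How high is the barrier at that level? How far does the number differ at B3LYP-D3(BJ)/def2-TZVP, at PBE0-D3(BJ)/def2-SVP and at ωB97X-D/def2-SVP? And what of the reaction energy at each of these levels?

Energies are given in electronic energy at B3LYP-D3(BJ)/def2-SVP in the gas phase and a barrier is counted from the reactant at its lowest located minimum, unless something else is named. For the step in basis set, from B3LYP-D3(BJ)/def2-SVP to B3LYP-D3(BJ)/def2-TZVP//B3LYP-D3(BJ)/def2-SVP the barrier, counted from the reactant at its lowest located minimum, moves by 0.3 kcal/mol: the two values count as about the same; both barriers are in electronic energy in the gas phase. For the first step in functional, from B3LYP-D3(BJ)/def2-SVP to PBE0-D3(BJ)/def2-SVP//B3LYP-D3(BJ)/def2-SVP the barrier, counted from the reactant at its lowest located minimum, falls by 1.6 kcal/mol; both barriers are in electronic energy in the gas phase. For the second step in functional, from B3LYP-D3(BJ)/def2-SVP to ωB97X-D/def2-SVP//B3LYP-D3(BJ)/def2-SVP the barrier, counted from the reactant at its lowest located minimum, rises by 1.8 kcal/mol; both barriers are in electronic energy in the gas phase. As for the barriers themselves, keeping the structures of the saddle point and of the minima on both sides as B3LYP-D3(BJ)/def2-SVP gave them, the barrier in electronic energy above the reactant at its lowest located minimum in the gas phase is 17.9 kcal/mol at B3LYP-D3(BJ)/def2-SVP, 17.6 kcal/mol at B3LYP-D3(BJ)/def2-TZVP, 16.3 kcal/mol at PBE0-D3(BJ)/def2-SVP and 19.7 kcal/mol at ωB97X-D/def2-SVP.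

Now the reaction energies, in the same order of levels. For this step, the calculation finds a reaction energy that comes to 8.2 kcal/mol between the reactant and the product, each at its lowest located minimum, in electronic energy at B3LYP-D3(BJ)/def2-SVP in the gas phase. The step in basis set brings a reaction energy that comes to 7.6 kcal/mol between the reactant and the product, each at its lowest located minimum, in electronic energy at B3LYP-D3(BJ)/def2-TZVP//B3LYP-D3(BJ)/def2-SVP in the gas phase. The first step in functional brings a reaction energy that comes to 9.0 kcal/mol between the reactant and the product, each at its lowest located minimum, in electronic energy at PBE0-D3(BJ)/def2-SVP//B3LYP-D3(BJ)/def2-SVP in the gas phase. The second step in functional brings a reaction energy that comes to 8.3 kcal/mol between the reactant and the product, each at its lowest located minimum, in electronic energy at ωB97X-D/def2-SVP//B3LYP-D3(BJ)/def2-SVP in the gas phase.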